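`O=C(C(F)(F)F)/[CH:1]=[CH:5]/[CH2:2][N:7]=[N+:6]=[N-:4]`

A carbonyl group bearing a trifluoromethyl group sits on C1, and an azide group sits on C2, bound through N7. The reaction as drawn is `O=C(C(F)(F)F)/[CH:1]=[CH:5]/[CH2:2][N:7]=[N+:6]=[N-:4]>>O=C(C(F)(F)F)[C@@H:1]([N:4]=[N+:6]=[N-:7])[CH:5]=[CH2:2]`. The step drawn here, read from left to right, is a [3,3]-sigmatropic shift of an allylic azide (Winstein rearrangement). The reactant is an open chain: the ketone carbon is joined to C1, C1 is joined to C5 by a double bond, and C5 is joined to the methylene carbon C2. C1 and C5 each carry one hydrogen. The azide group runs from N7 through N6, which has the formal positive charge, to the terminal N4, which has the formal negative charge. N4-C1 forms between that terminal nitrogen and C1, and N7-C2 breaks. Within the carbon chain, C5-C1 drops to a single bond, and C2-C5 rises to a double bond. The product has its azide group on C1, bound through N4, with N7 now terminal and formally negative. C1 is a stereocentre carrying hydrogen, the carbonyl group, N4 and C5, and C2 is the methylene end of a vinyl group. One level throughout, B3LYP-D3(BJ)/def2-SVP, gas phase, geometries and harmonic frequencies included; in this class one molecule passes through the saddle point; each barrier is taken from the reactant at its lowest located minimum. Zero-point energy is what a molecule's vibrations keep at absolute zero; a barrier takes in its change from starting point to saddle point. A correction of -1.1 kcal/mol leads from this step's barrier of 29.0 kcal/mol in electronic energy to 27.9 kcal/mol with zero-point energy. 71 steps counted for the class: a median correction of -1.4 kcal/mol, four in five between -1.6 kcal/mol and -1.1 kcal/mol; this step's correction lies at the upper end of that range. With 1.4 kcal/mol taken off, the electronic barrier met the barrier with zero-point energy within 0.3 kcal/mol in at least four of five counted steps; the same serves for a further step of the class. For this step the median correction gives 27.6 kcal/mol, the computed barrier 27.9 kcal/mol: a gap of 0.3 kcal/mol, inside the margin.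

How often such an estimate holds was counted on some computed cases of the class; for further cases it may hold less often.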